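Start with the two partners side by side and every bond still as drawn. One is `CC(=O)/[CH:9]=[N+:7](/C)[O-:2]`: carbon C9 carries an acetyl group and a hydrogen and is drawn with a double bond to N7, which bears a methyl group, a formal positive charge and the negatively charged oxygen O2. The other is `O=C(C(F)(F)F)[CH:3]=[CH2:1]`, an alkene whose methylene end is C1 and whose inner carbon C3 carries the trifluoroacetyl group. The product is `CC(=O)[C@H:9]1[N:7](C)[O:2][C@H:3](C(=O)C(F)(F)F)[CH2:1]1`, a saturated ring of five atoms made up of C9, N7, O2, C3 and C1.

Reading the two drawings against each other gives the list of changes. C9-C1 forms. O2-C3 forms. C9-N7 drops to a single bond, and C1-C3 drops to a single bond. The formal charges on N7 and O2 are gone in the product. At the transition state the reacting atoms form a ring of five atoms, and the arrangement is endo.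

That leaves the questions a chemist planning this cycloaddition wants answered. How far apart are the two pairs of atoms where the bond changes set in? Where on the way does the top of the hill lie, and how high is it? Do the carbon-carbon and the carbon-oxygen bond close side by side, or one after the other? And where do the atoms and the energy stand at the product end?

Two conventions are needed for what comes next: unless something else is named, an energy here is an electronic energy at B3LYP-D3(BJ)/def2-SVP in the gas phase, and a barrier is counted from the complex of the two partners, and bond orders are Wiberg bond orders in the IAO basis.

Look at the two gaps that have to close, from C9 to C1 and from O2 to C3, close to the reactant end. In the calculation, 3% into the stretch of the path in which the bonds change, the electronic energy at B3LYP-D3(BJ)/def2-SVP in the gas phase stands at 3.6 kcal/mol above the complex of the two partners; C9-C1 is 2.68 Å long (bond order 0.08), O2-C3 is 2.64 Å long (0.04).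

Next comes the top of the hill. On its location, the transition state lies at 42% of the stretch of the path in which the bonds change. The optimised saddle point corresponds to a barrier in electronic energy above the complex of the two partners at B3LYP-D3(BJ)/def2-SVP in the gas phase that comes to 11.9 kcal/mol. A single-point energy on the same geometry yields a barrier in electronic energy above the complex of the two partners at ωB97M-V/def2-TZVP//B3LYP-D3(BJ)/def2-SVP in the gas phase that comes to 15.0 kcal/mol.

Now the question of sequence for the two new bonds. The computed bond orders say that along the path O2-C3 lags behind C9-C1.

What remains is the product end, where the same two distances are the thing to watch, now as ring bonds. There, 100% into the stretch of the path in which the bonds change, the electronic energy at B3LYP-D3(BJ)/def2-SVP in the gas phase stands at 4.6 kcal/mol below the complex of the two partners; C9-C1 is 1.56 Å long (bond order 0.94), O2-C3 is 1.49 Å long (0.87).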